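Both paths share their starting structures, `C[N+:9](=[CH2:8])[N-:1]C(=O)c1ccccc1` and `N#CC[C:7]#[CH:4]`. The benzoyl compound contains the open chain C8, N9, N1: C8 is a methylene end doubly bonded to N9, N9 bears a methyl group and a formal positive charge, and N1 bears the benzoyl group and a formal negative charge. In the alkyne, C7 and C4 are joined by a triple bond; C4 is the terminal carbon and carries a hydrogen, while C7 carries the cyanomethyl group. Each end of the chain, C8 and N1, takes up one alkyne carbon. On either path C8-N9 drops to a single bond and the triple bond C7-C4 becomes a double bond. Either way the product holds a five-membered ring with two neighbouring nitrogen atoms and one carbon-carbon double bond. Neither product carries formal charges: N1 keeps the benzoyl group and N9 the methyl group.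

The fork lies in which alkyne carbon goes to which end of the chain. On the substituted carbon at carbon path, drawn as `C[N+:9](=[CH2:8])[N-:1]C(=O)c1ccccc1.N#CC[C:7]#[CH:4]>>C[N:9]1[CH2:8][C:7](CC#N)=[CH:4][N:1]1C(=O)c1ccccc1`, C8-C7 and N1-C4 form: the carbon bearing the cyanomethyl group joins the methylene end, and the terminal carbon joins N1. On the substituted carbon at nitrogen path, drawn as `C[N+:9](=[CH2:8])[N-:1]C(=O)c1ccccc1.N#CC[C:7]#[CH:4]>>C[N:9]1[CH2:8][CH:4]=[C:7](CC#N)[N:1]1C(=O)c1ccccc1`, C8-C4 and N1-C7 form: the two alkyne carbons have swapped partners. In `C[N:9]1[CH2:8][C:7](CC#N)=[CH:4][N:1]1C(=O)c1ccccc1` the cyanomethyl group stands on the ring carbon bonded to C8, and in `C[N:9]1[CH2:8][CH:4]=[C:7](CC#N)[N:1]1C(=O)c1ccccc1` it stands on the ring carbon bonded to N1. How long are the new bonds at each transition state, and how far has each of them come there? How high is each barrier? Does the position of the cyanomethyl group show up in the energy of the product?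

For the progress of the new bonds, bond orders are Wiberg bond orders in the IAO basis, at B3LYP-D3(BJ)/def2-SVP. As C7 approaches C8 and C4 approaches N1, the calculation locates C8-C7 at 2.26 Å and N1-C4 at 2.25 Å at the transition state of the substituted carbon at carbon path. C8-C7 has covered 29% of the way to its product bond order, and N1-C4 has covered 24% of the way to its product bond order. The rival approach brings C4 to C8 and C7 to N1, and its optimised structure has C8-C4 at 2.16 Å and N1-C7 at 2.40 Å at the transition state of the substituted carbon at nitrogen path. C8-C4 has covered 34% of the way to its product bond order, and N1-C7 has covered 21% of the way to its product bond order. As for the position of these structures along the way to the products, the transition state is early in both paths.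

The heights of these two structures come next: here the level is ωB97M-V/def2-TZVP//B3LYP-D3(BJ)/def2-SVP in the gas phase, energies are told in electronic energy and a barrier is measured from the separated molecules, save where something else is named. The barrier in electronic energy above the separated molecules at ωB97M-V/def2-TZVP//B3LYP-D3(BJ)/def2-SVP in the gas phase on the substituted carbon at nitrogen path, 10.4 kcal/mol, and that on the substituted carbon at carbon path, 10.9 kcal/mol, are about the same. Expressed as a gap, the barrier in electronic energy above the separated molecules at ωB97M-V/def2-TZVP//B3LYP-D3(BJ)/def2-SVP in the gas phase of the substituted carbon at carbon path and that of the substituted carbon at nitrogen path lie 0.5 kcal/mol apart, which counts as about the same. For the verdict between the two paths, the substituted carbon at nitrogen path and the substituted carbon at carbon path lie too close to name a winner.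

The two ring products can be set beside each other as well: the reaction energy in electronic energy between the separate, relaxed molecules of the two sides at ωB97M-V/def2-TZVP//B3LYP-D3(BJ)/def2-SVP in the gas phase on the substituted carbon at nitrogen path, -63.7 kcal/mol, and that on the substituted carbon at carbon path, -63.0 kcal/mol, are about the same. A second comparison of the two barriers comes from the method that supplied the geometries: the barrier in electronic energy above the separated molecules at B3LYP-D3(BJ)/def2-SVP in the gas phase on the substituted carbon at carbon path, 6.2 kcal/mol, is higher than that on the substituted carbon at nitrogen path, 4.8 kcal/mol.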